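`C/[CH:7]=[CH:8]/[CH:2]=[CH:3]/CO.O=C1OC[CH:1]=[CH:4]1`

Let us start with what the drawing gives us. On the left of the board we have a chain of four diene carbons, C7, C8, C2 and C3, with a methyl group on C7 and a hydroxymethyl group on C3. Beside it stands a five-membered lactone. Its ring double bond joins C1 and C4, with C4 bonded to the carbonyl carbon of the ester group and C1 bonded to the ring's methylene carbon. We write the step like this: `C/[CH:7]=[CH:8]/[CH:2]=[CH:3]/CO.O=C1OC[CH:1]=[CH:4]1>>C[C@H:7]1[CH:8]=[CH:2][C@@H:3](CO)[C@@H:4]2C(=O)OC[C@H:1]12`.

The step drawn here, read from left to right, is a Diels-Alder reaction.

We see two bonds form, C7-C1 and C3-C4, so a new six-membered ring closes. In the drawing, C8-C2 rises to a double bond, while C7-C8, C2-C3 and C1-C4 each drop to a single bond.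

What height should we look for? The forecaster reasoned that the ester carbonyl conjugated with the double bond should activate the lactone. It thought that the alkyl groups on the diene's ends would raise the barrier slightly. The forecaster reasoned that sigma bonds replacing pi bonds should release energy. It expected the fused product to give some of that back.

To fix our terms, unless something else is named, barriers are counted from the separated molecules and given in electronic energy, in the gas phase, at ωB97M-V/def2-TZVP//B3LYP-D3(BJ)/def2-SVP. This step's numbers are for its exo transition state, which lies above the endo one. The calculation gives a 17.2 kcal/mol barrier above the separated molecules, in electronic energy at ωB97M-V/def2-TZVP//B3LYP-D3(BJ)/def2-SVP in the gas phase. On the height of this barrier, the blind forecast of 22.0 kcal/mol for the barrier in electronic energy above the separated molecules at ωB97M-V/def2-TZVP//B3LYP-D3(BJ)/def2-SVP in the gas phase turned out 4.8 kcal/mol too high.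

Now we walk along the kinds of energy. Our first correction brings us to a 19.3 kcal/mol barrier above the separated molecules, in electronic energy with zero-point energy at ωB97M-V/def2-TZVP//B3LYP-D3(BJ)/def2-SVP in the gas phase. The next line on the board is an 18.3 kcal/mol barrier above the separated molecules, in enthalpy at ωB97M-V/def2-TZVP//B3LYP-D3(BJ)/def2-SVP in the gas phase. Then we write down a 33.4 kcal/mol barrier above the separated molecules, in free energy (harmonic, 1 atm) at ωB97M-V/def2-TZVP//B3LYP-D3(BJ)/def2-SVP in the gas phase.

The treatment of low modes after Grimme places each vibration's entropy between that of a harmonic oscillator and that of a free rotor, closer to the rotor the softer the vibration, while zero-point energy and enthalpy stay harmonic. With that treatment we reach a 33.7 kcal/mol barrier above the separated molecules, in free energy (low modes after Grimme, 1 atm) at ωB97M-V/def2-TZVP//B3LYP-D3(BJ)/def2-SVP in the gas phase.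

We change the standard state next, and the harmonic entry becomes a 31.5 kcal/mol barrier above the separated molecules, in free energy (harmonic, 1 M) at ωB97M-V/def2-TZVP//B3LYP-D3(BJ)/def2-SVP in the gas phase. Its partner on the board is a 31.8 kcal/mol barrier above the separated molecules, in free energy (low modes after Grimme, 1 M) at ωB97M-V/def2-TZVP//B3LYP-D3(BJ)/def2-SVP in the gas phase.

Now we keep the structures as they are and change the level. One set of structures, the saddle point and the minima on both sides as optimised at B3LYP-D3(BJ)/def2-SVP, gives a barrier in electronic energy above the separated molecules in the gas phase of 9.1 kcal/mol at B3LYP-D3(BJ)/def2-SVP, 7.7 kcal/mol at PBE0-D3(BJ)/def2-SVP, 11.8 kcal/mol at PBE0-D3(BJ)/def2-TZVP and 17.2 kcal/mol at ωB97M-V/def2-TZVP. Read as a shift, in electronic energy in the gas phase, the change from B3LYP-D3(BJ)/def2-SVP to PBE0-D3(BJ)/def2-SVP//B3LYP-D3(BJ)/def2-SVP lowers the barrier, counted from the separated molecules, by 1.4 kcal/mol. Likewise, in electronic energy in the gas phase, the change from B3LYP-D3(BJ)/def2-SVP to PBE0-D3(BJ)/def2-TZVP//B3LYP-D3(BJ)/def2-SVP raises the barrier, counted from the separated molecules, by 2.7 kcal/mol.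

That leaves the far side of the saddle point. We close the path with a reaction energy of -34.8 kcal/mol between the minima at the two ends of the path, in electronic energy at ωB97M-V/def2-TZVP//B3LYP-D3(BJ)/def2-SVP in the gas phase. The geometry's own functional gives a reaction energy of -30.5 kcal/mol between the minima at the two ends of the path, in electronic energy at B3LYP-D3(BJ)/def2-SVP in the gas phase. The separate molecules show a reaction energy of -44.0 kcal/mol between the separate, relaxed molecules of the two sides, in electronic energy at ωB97M-V/def2-TZVP//B3LYP-D3(BJ)/def2-SVP in the gas phase. The blind forecast of -38.0 kcal/mol for the reaction energy in electronic energy between the separate, relaxed molecules of the two sides at ωB97M-V/def2-TZVP//B3LYP-D3(BJ)/def2-SVP in the gas phase turned out 6.0 kcal/mol too high.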